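Could you walk me through how high the barrier of this step is, and what its transition state looks like?

Let us begin with what the forecaster could see, and what it could not. It was given the structures, the bonds that change, the level and the medium, and it saw no number from the calculation. Here is the step it looked at: `CC(C)/[CH:2]=[S+:8]/[O-:5].FC(F)(F)[C:7]#[CH:4]>>CC(C)[C@H:2]1[S:8][O:5][C:7](C(F)(F)F)=[CH:4]1`. The step drawn here, read from left to right, is a 1,3-dipolar cycloaddition of a sulfine (a thiocarbonyl oxide) to an alkyne. Partner A is `CC(C)/[CH:2]=[S+:8]/[O-:5]`, which bears C2, O5 and S8, and partner B is `[CH:4]#[C:7]C(F)(F)F`, which bears C4 and C7.

Read the drawing with me. The isopropyl group stands on C2, and the trifluoromethyl group stands on C7. In the drawn product C2, S8, O5, C7 and C4 make a five-membered ring. Two bonds form, C2-C4 and O5-C7. C2-S8 drops to a single bond, and C4-C7 goes from a triple bond to a double bond as drawn.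

Now follow the forecaster's reasoning. The forecaster thought that the trifluoromethyl group would make C7 the carbon best able to carry developing negative charge. It reasoned that C2 should therefore attack C4 and lead the bond formation. The forecaster reasoned that the oxygen end would close later, so the O5-C7 distance should be clearly longer than the C2-C4 distance at the transition state. The forecaster judged sulfines to be modest dipoles and alkynes to be poorer partners than alkenes, and it reasoned its way from there to a figure for the barrier. The forecaster pictured two partial bonds still long and the triple bond beginning to bend, and it concluded that the transition state would be central.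

Now we can go through the calculation one question at a time, starting with the distances of the two new bonds. The optimised structure has a C2-C4 distance of 2.23 Å at the transition state. The forecast of 2.25 Å for C2-C4 was 0.02 Å too long, which counts as a hit. Turning to the oxygen, the same structure has an O5-C7 distance of 2.15 Å. The forecast of 2.50 Å for O5-C7 was 0.35 Å too long. For comparison, the finished ring has a C2-C4 distance of 1.51 Å at the product end of the path and an O5-C7 distance of 1.35 Å.

Distances are one measure of how far the bonds have come, and bond orders are another. The bond orders are of Wiberg's kind, in the IAO basis and the charges are IAO charges, at B3LYP-D3(BJ)/def2-SVP. The two new bonds appear with C2-C4 with a bond order of 0.33 at the transition state and O5-C7 with a bond order of 0.28. Among the bonds already present there are C2-S8 with a bond order of 1.36, C4-C7 with a bond order of 2.51 and S8-O5 with a bond order of 1.17. C2-C4 has made 32% of its change in bond order, and O5-C7 has made 25% of its change in bond order. On average the two forming bonds stand at 28% of their change in bond order. Along the path the bonds change in one stage. The step carries a synchronicity of 0.88 at the transition state. On the look of the saddle point, the blind forecast that the transition state would be central does not hold: this is an early transition state.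

Next come the frontier orbitals of the two partners. Partner A has the HOMO of partner A at -6.7 eV at B3LYP-D3(BJ)/def2-SVP and the LUMO of partner A at -1.9 eV at B3LYP-D3(BJ)/def2-SVP. Partner B has the HOMO of partner B at -8.9 eV at B3LYP-D3(BJ)/def2-SVP and the LUMO of partner B at -0.3 eV at B3LYP-D3(BJ)/def2-SVP. The gap from the HOMO of partner B to the LUMO of partner A at B3LYP-D3(BJ)/def2-SVP, 7.0 eV, is larger than the gap from the HOMO of partner A to the LUMO of partner B at B3LYP-D3(BJ)/def2-SVP, 6.3 eV. As for the charge between the partners, partner A has given up 0.05 e of charge at the transition state, and partner B has taken up 0.05 e of charge at the transition state.

That leaves the energy, which was your first question. The level is ωB97M-V/def2-TZVP//B3LYP-D3(BJ)/def2-SVP in the gas phase and the energies are given in electronic energy, unless something else is named; a barrier is counted from the separated molecules. Between the two sides of the drawn step the calculation puts a -57.6 kcal/mol reaction energy in electronic energy between the separate, relaxed molecules of the two sides at ωB97M-V/def2-TZVP//B3LYP-D3(BJ)/def2-SVP in the gas phase. And how high is the climb from the separated partners? Keeping the structures of the saddle point and of the minima on both sides as B3LYP-D3(BJ)/def2-SVP gave them, the barrier in electronic energy above the separated molecules in the gas phase is 9.2 kcal/mol at B3LYP-D3(BJ)/def2-SVP, 8.6 kcal/mol at PBE0-D3(BJ)/def2-SVP, 14.0 kcal/mol at ωB97X-D/def2-SVP, 22.2 kcal/mol at ωB97X-D/def2-TZVP and 19.2 kcal/mol at ωB97M-V/def2-TZVP. The blind forecast of 22.0 kcal/mol for the barrier in electronic energy above the separated molecules at ωB97M-V/def2-TZVP//B3LYP-D3(BJ)/def2-SVP in the gas phase was 2.8 kcal/mol too high.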